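What does "the barrier" of this step mean, given that one saddle point can be quoted as several different numbers? `FC(F)(F)[c:6]1nc[cH:7][n:8][n:9]1` is a six-membered ring with three nitrogen atoms. In it the trifluoromethyl group sits on C6, which is bonded to N9, while C7 carries a hydrogen and is bonded to N8, and N8 is bonded to N9. In `[CH:5]#[C:1]CCC(=O)OC` the triple bond runs between C1, which carries the chain ending in the methyl ester, and C5, which carries a hydrogen. The step as drawn is `FC(F)(F)[c:6]1nc[cH:7][n:8][n:9]1.COC(=O)CC[C:1]#[CH:5]>>COC(=O)CC[c:1]1[c:6](C(F)(F)F)nc[cH:7][cH:5]1.[N:8]#[N:9]`. C6-C1 and C7-C5 form, C6-N9 and N8-C7 break, and N8 and N9 leave as dinitrogen.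

As drawn, from left to right, this step is a Diels-Alder reaction of a triazine or pyridazine with an alkyne in which dinitrogen leaves in the same kinetic step. From the saddle point the path followed at this level leads down to the aromatic ring and dinitrogen and passes the bicyclic adduct's geometry without stopping at a minimum.

How high is the saddle point of this step, and how does that height move with the kind of energy, the level and the medium? Unless something else is named, an energy here is an electronic energy at ωB97M-V/def2-TZVP on geometries from B3LYP-D3(BJ)/def2-SVP in the gas phase and a barrier is counted from the separated molecules. The bare electronic energy gives a barrier of 21.7 kcal/mol above the separated molecules, in electronic energy at ωB97M-V/def2-TZVP//B3LYP-D3(BJ)/def2-SVP in the gas phase.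

Now the kinds of energy, one after the other. Zero-point energy brings a barrier of 22.8 kcal/mol above the separated molecules, in electronic energy with zero-point energy at ωB97M-V/def2-TZVP//B3LYP-D3(BJ)/def2-SVP in the gas phase. Enthalpy brings a barrier of 22.2 kcal/mol above the separated molecules, in enthalpy at ωB97M-V/def2-TZVP//B3LYP-D3(BJ)/def2-SVP in the gas phase. The free energy of activation is the difference in Gibbs free energy between the saddle point and the separated molecules in their standard state. The treatment of this kind of energy begins with a barrier of 37.2 kcal/mol above the separated molecules, in free energy (harmonic, 1 atm) at ωB97M-V/def2-TZVP//B3LYP-D3(BJ)/def2-SVP in the gas phase. Low modes handled apart give a barrier of 37.6 kcal/mol above the separated molecules, in free energy (low modes after Grimme, 1 atm) at ωB97M-V/def2-TZVP//B3LYP-D3(BJ)/def2-SVP in the gas phase. The standard state is the remaining choice, with a barrier of 35.3 kcal/mol above the separated molecules, in free energy (harmonic, 1 M) at ωB97M-V/def2-TZVP//B3LYP-D3(BJ)/def2-SVP in the gas phase and a barrier of 35.7 kcal/mol above the separated molecules, in free energy (low modes after Grimme, 1 M) at ωB97M-V/def2-TZVP//B3LYP-D3(BJ)/def2-SVP in the gas phase.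

The same geometries also serve for other levels. On the geometries optimised at B3LYP-D3(BJ)/def2-SVP, the saddle point's and those of the minima on both sides, the barrier in electronic energy above the separated molecules in the gas phase comes to 16.3 kcal/mol at B3LYP-D3(BJ)/def2-SVP, 19.5 kcal/mol at M06-2X/6-311+G(d,p), 22.4 kcal/mol at M06-2X/def2-TZVP, 22.2 kcal/mol at ωB97X-D/6-311+G(d,p) and 21.7 kcal/mol at ωB97M-V/def2-TZVP. Each of these can be set against the level of the geometry. In electronic energy in the gas phase, the change from B3LYP-D3(BJ)/def2-SVP to M06-2X/6-311+G(d,p)//B3LYP-D3(BJ)/def2-SVP raises the barrier, counted from the separated molecules, by 3.2 kcal/mol. Next, in electronic energy in the gas phase, the change from B3LYP-D3(BJ)/def2-SVP to M06-2X/def2-TZVP//B3LYP-D3(BJ)/def2-SVP raises the barrier, counted from the separated molecules, by 6.1 kcal/mol. The remaining comparison is this one: in electronic energy in the gas phase, the change from B3LYP-D3(BJ)/def2-SVP to ωB97X-D/6-311+G(d,p)//B3LYP-D3(BJ)/def2-SVP raises the barrier, counted from the separated molecules, by 5.9 kcal/mol.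

Solvent comes last, in four continuum treatments. The barrier, counted from the separated molecules, rises by 1.7 kcal/mol on the way from the gas phase into a conductor-like polarizable continuum model of acetonitrile, at B3LYP-D3(BJ)/def2-SVP, in electronic energy, and the barrier, counted from the separated molecules, rises by 2.7 kcal/mol on the way from the gas phase into the SMD (solvation model based on density) continuum model of acetonitrile, at B3LYP-D3(BJ)/def2-SVP, in electronic energy. Likewise, the barrier, counted from the separated molecules, rises by 1.1 kcal/mol on the way from the gas phase into a conductor-like polarizable continuum model of toluene, at B3LYP-D3(BJ)/def2-SVP, in electronic energy, and the barrier, counted from the separated molecules, rises by 2.3 kcal/mol on the way from the gas phase into the SMD (solvation model based on density) continuum model of toluene, at B3LYP-D3(BJ)/def2-SVP, in electronic energy.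

Where does the step lead? The path has a reaction energy of -95.1 kcal/mol between the minima at the two ends of the path, in electronic energy at B3LYP-D3(BJ)/def2-SVP in the gas phase. It has a reaction energy of -97.7 kcal/mol between the minima at the two ends of the path, in electronic energy at ωB97M-V/def2-TZVP//B3LYP-D3(BJ)/def2-SVP in the gas phase.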